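`C[N+:6](=[CH2:1])[CH2-:3].COC(=O)OC[C:9]#[CH:7]`

Which bonds have to be made and which broken between C1, C3, C7 and C9 in `C[N+:6](=[CH2:1])[CH2-:3].COC(=O)OC[C:9]#[CH:7]>>COC(=O)OC[C:9]1=[CH:7][CH2:1][N:6](C)[CH2:3]1`? As drawn, from left to right, this step is a 1,3-dipolar cycloaddition of an azomethine ylide to an alkyne.

Two bonds form, C1-C7 and C3-C9. C1-N6, drawn double in the ylide, drops to a single bond. C7-C9, drawn triple in the alkyne, is drawn double in the product. No bond between labelled atoms is lost outright.

What are the two molecules on the left? The ylide is built on N6, which bears a positive formal charge and carries a methyl group, C1 and C3; C3 bears a negative formal charge. The alkyne is terminal, and its substituent is a methyl carbonate group, joined through its oxygen to a methylene group on C9.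

What sits at the ends of the new bonds? In C1-C7, C1 has two hydrogens and C7 has one. In C3-C9, C3 has two hydrogens and C9 has none, carrying the methylene group instead.

What stands on the right? The product is one neutral molecule with a five-membered ring, running through N6, C1, C7, C9 and C3. Neither formal charge remains in it.

The geometries come from B3LYP-D3(BJ)/def2-SVP and stay the same at both levels; reaction energies are differences between the separate, relaxed molecules of the two sides; the energies are electronic, in the gas phase. From M06-2X/def2-TZVP to ωB97M-V/def2-TZVP this step's reaction energy goes from -85.6 kcal/mol to -90.0 kcal/mol: a shift of -4.4 kcal/mol. Within the class, over 482 counted steps, the shift has a median of -5.5 kcal/mol, eight of ten from -6.7 kcal/mol to -4.3 kcal/mol; this step, one of those counted, lies inside that span. As to a further step of the class, its reaction energy at M06-2X/def2-TZVP less 5.5 kcal/mol stands for the one at ωB97M-V/def2-TZVP, give or take 1.2 kcal/mol, as far as that span reaches from the median; such a margin covers the move from one level to the other and says nothing of the error left at the second. Worked on this step, -85.6 kcal/mol less 5.5 kcal/mol makes -91.1 kcal/mol, against -90.0 kcal/mol at ωB97M-V/def2-TZVP; the two values lie 1.1 kcal/mol apart, inside the margin.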